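Let us draw both reactions on the board and look at what sits where. The azide `C[Si](C)(C)[N:5]=[N+:9]=[N-:1]` is common to both: a trimethylsilyl group stands on N5, and the chain runs on through N9 to N1. The alkene partner is `[CH2:8]=[C:2](C)C` in the methyl member and `[CH2:8]=[C:2](C)C(C)=O` in the acetyl member. In each alkene C8 is a bare methylene end. C2 carries one methyl group and the group we vary, a methyl group in one member and an acetyl group in the other. That varied group sits directly on an atom that gains a bond. Two bonds form, N5-C2 and N1-C8, and C2-C8 and N5-N9 each drop to a single bond. The product `CC1(C)CN=NN1[Si](C)(C)C` is a five-membered ring, and `CC(=O)[C@@]1(C)CN=NN1[Si](C)(C)C` is its acetyl counterpart.

What should the change do? The forecaster reasoned that the difference must come from electronics. It expected the acetyl group to lower the empty orbital of the alkene and to concentrate that orbital on C8, where N1 would attach. The azide would act mainly as the electron donor in this pairing. The forecaster thought the methyl member's alkene would have a high-lying empty orbital and no acceptor to take up charge. It concluded that the acetyl member would have the lower barrier, and it guessed a size for the gap.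

What follows is electronic energy at ωB97M-V/def2-TZVP on geometries from B3LYP-D3(BJ)/def2-SVP in the gas phase wherever nothing else is named, with each barrier counted from the separated molecules. On the computed ordering of the two barriers, the blind forecast that the acetyl member would have the lower barrier holds: the barrier in electronic energy above the separated molecules at ωB97M-V/def2-TZVP//B3LYP-D3(BJ)/def2-SVP in the gas phase for the acetyl member, 19.0 kcal/mol, is lower than that for the methyl member, 24.1 kcal/mol. The blind forecast of 4.0 kcal/mol for the gap by which the acetyl member would lie below the other, both barriers taken in electronic energy above the separated molecules at ωB97M-V/def2-TZVP//B3LYP-D3(BJ)/def2-SVP in the gas phase, came out 1.1 kcal/mol too small, which counts as a hit. Going from the methyl member to the acetyl member in the calculation, the barrier in electronic energy above the separated molecules at ωB97M-V/def2-TZVP//B3LYP-D3(BJ)/def2-SVP in the gas phase of the acetyl member lies 5.1 kcal/mol below that of the methyl member. We also have a second pair of barriers, and the barrier in electronic energy above the separated molecules at B3LYP-D3(BJ)/def2-SVP in the gas phase for the methyl member, 18.0 kcal/mol, is higher than that for the acetyl member, 12.0 kcal/mol.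

Now we turn to the saddle points themselves. At each transition state the reacting atoms form a ring of five atoms, and in the acetyl member the carbonyl group is turned s-trans to the reacting C2-C8 double bond. Charges are IAO charges and bond orders are Wiberg bond orders in the IAO basis, at B3LYP-D3(BJ)/def2-SVP. We start where the change was made, at N5-C2. The two members are about the same in the N5-C2 distance and the charge on N1, all at the transition state. Within the methyl member, N1-C8 at the transition state of the methyl member, 2.07 Å, is shorter than N5-C2, 2.17 Å. Within the acetyl member, N1-C8 at the transition state of the acetyl member, 1.98 Å, is shorter than N5-C2, 2.15 Å. Across the pair, at the methylene end, N1-C8 at the transition state of the acetyl member, 1.98 Å, is shorter than that bond at the transition state of the methyl member, 2.07 Å.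

Where does each saddle point stand on the path? The transition state of the methyl member is early, and the transition state of the acetyl member is central.

Next we look at the charges, atom by atom. On C2, the carbon that carries the varied group, the charge on C2 at the transition state of the methyl member, 0.08 e, is more positive than that at the transition state of the acetyl member, 0.01 e. At the methylene end, the charge on C8 at the transition state of the methyl member, -0.30 e, is more negative than that at the transition state of the acetyl member, -0.27 e. On the nitrogen that bears the silyl group, the charge on N5 at the transition state of the acetyl member, -0.43 e, is more positive than that at the transition state of the methyl member, -0.47 e.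

Where does the step end? The ring is closed in both members, and the reaction energy in electronic energy between the separate, relaxed molecules of the two sides at ωB97M-V/def2-TZVP//B3LYP-D3(BJ)/def2-SVP in the gas phase for the methyl member, -23.3 kcal/mol, and that for the acetyl member, -23.2 kcal/mol, are about the same.

And the N1-C8 distance at the transition state, does it go along with the barrier in this pair?

In this pair the lower barrier in electronic energy above the separated molecules at ωB97M-V/def2-TZVP//B3LYP-D3(BJ)/def2-SVP in the gas phase goes with the shorter N1-C8 distance at the transition state.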